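One six-membered ring meets two alkenes that differ in one group. The ring is `O=c1o[cH:6][cH:4][cH:7][cH:9]1`: C9 stands next to the carbonyl carbon, and C6 is bonded to the ring oxygen. One alkene is `O=[N+]([O-])[CH:3]=[CH2:8]`, the nitro member, and the other is `Cc1ccc([CH:3]=[CH2:8])cc1`, the 4-methylphenyl member. In each alkene the group that varies sits on C3, an atom that gains a bond, while C8 carries hydrogens alone. The reaction as drawn for the nitro member is `O=c1o[cH:6][cH:4][cH:7][cH:9]1.O=[N+]([O-])[CH:3]=[CH2:8]>>O=C1O[C@H:6]2[CH:4]=[CH:7][C@@H:9]1[C@H:3]([N+](=O)[O-])[CH2:8]2`. Two bonds form, C9-C3 and C6-C8. In the same step C3-C8, C4-C6 and C9-C7 drop to a single bond, and C7-C4 rises to a double bond.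

The forecaster reasoned that the lone pair of the ring oxygen would raise the highest occupied orbital of the ring, and that an electron-poor alkene should therefore react faster. A nitro group on C3 should sharply lower the empty orbital of the alkene and polarize its double bond. The forecaster judged the 4-methylphenyl group to be a mild activator at best. The forecaster expected the nitro member to have the lower barrier, and it expected a clear gap between the two members.

Energies are given in electronic energy at ωB97M-V/def2-TZVP//B3LYP-D3(BJ)/def2-SVP in the gas phase and a barrier is counted from the separated molecules, unless something else is named. The blind forecast that the nitro member would have the lower barrier holds: the barrier in electronic energy above the separated molecules at ωB97M-V/def2-TZVP//B3LYP-D3(BJ)/def2-SVP in the gas phase for the 4-methylphenyl member, 18.0 kcal/mol, is higher than that for the nitro member, 16.3 kcal/mol. The blind forecast of 6.0 kcal/mol for the gap by which the nitro member would lie below the other, both barriers taken in electronic energy above the separated molecules at ωB97M-V/def2-TZVP//B3LYP-D3(BJ)/def2-SVP in the gas phase, came out 4.3 kcal/mol too large. In the calculation, the barrier in electronic energy above the separated molecules at ωB97M-V/def2-TZVP//B3LYP-D3(BJ)/def2-SVP in the gas phase of the nitro member lies 1.7 kcal/mol below that of the 4-methylphenyl member.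

The varied group stands on C3. The bond to ask about next is C9-C3. C9-C3 at the transition state of the 4-methylphenyl member, 2.51 Å, is longer than that bond at the transition state of the nitro member, 2.33 Å. The bond orders are of Wiberg's kind, in the IAO basis, at B3LYP-D3(BJ)/def2-SVP. In bond order, C9-C3 stands at 27% of its change in bond order at the transition state of the 4-methylphenyl member, and C9-C3 stands at 32% of its change in bond order at the transition state of the nitro member.

The other new bond joins C8, the carbon without the group, to C6. C6-C8 at the transition state of the nitro member, 2.05 Å, is longer than that bond at the transition state of the 4-methylphenyl member, 1.98 Å. The share of its change in bond order that C6-C8 has made at the transition state of the 4-methylphenyl member, 52%, and that at the transition state of the nitro member, 47%, are about the same.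

Within each member, the two new bonds can also be set against each other. C9-C3 at the transition state of the 4-methylphenyl member, 2.51 Å, is longer than C6-C8, 1.98 Å, and C9-C3 at the transition state of the nitro member, 2.33 Å, is longer than C6-C8, 2.05 Å. At the transition state of the 4-methylphenyl member, C9-C3 is less advanced than C6-C8. The transition state is early in both members.

The step ends in `O=C1O[C@H]2C=C[C@@H]1[C@H]([N+](=O)[O-])C2` for the nitro member and in `Cc1ccc([C@@H]2C[C@@H]3C=C[C@H]2C(=O)O3)cc1` for the 4-methylphenyl member. The reaction energy in electronic energy between the separate, relaxed molecules of the two sides at ωB97M-V/def2-TZVP//B3LYP-D3(BJ)/def2-SVP in the gas phase for the 4-methylphenyl member, -29.1 kcal/mol, is higher than that for the nitro member, -32.0 kcal/mol. A second pair of barriers completes the comparison. The barrier in electronic energy above the separated molecules at B3LYP-D3(BJ)/def2-SVP in the gas phase for the nitro member, 11.4 kcal/mol, is lower than that for the 4-methylphenyl member, 13.3 kcal/mol.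

And the C9-C3 distance at the transition state: does it go along with the barrier here?

In this pair the lower barrier in electronic energy above the separated molecules at ωB97M-V/def2-TZVP//B3LYP-D3(BJ)/def2-SVP in the gas phase goes with the shorter C9-C3 distance at the transition state.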